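`C[CH:3](C)[C@H:2](N)[CH:1]=O`

The bonds to make and break, C1-H3 on the one side and C3-H3 and C2-C1 on the other, can all be read off `C[CH:3](C)[C@H:2](N)[CH:1]=O>>C[C:3](C)=[CH:2]N.O=[CH2:1]`. Sorted by what happens to the bonds, this step stands with steps that start from one molecule, from two public data sets, recomputed alike, in which likewise a carbon-hydrogen bond forms, a carbon-carbon bond breaks, a carbon-hydrogen bond breaks and a carbon-carbon single bond becomes a double bond. In the steps of one class the same bonds change and the same ones share an atom; the members have at most 10 non-hydrogen atoms. Note for later: the reactant `C[CH:3](C)[C@H:2](N)[CH:1]=O` is an amino aldehyde, a single molecule of seven heavy atoms with no charge drawn anywhere. C1 is the aldehyde carbon, carrying a doubly bonded oxygen and one hydrogen, and its only carbon neighbour is C2. C2 is the stereocentre, drawn with an amino group and one hydrogen, and it stands between C1 and C3. C3 is the branching carbon of an isopropyl group: two methyl groups plus H3, the one hydrogen on it. At the saddle point the reacting atoms form a ring of four atoms: C1, C2, C3 and H3. The one molecule comes apart into two. C2-C3 rises to a double bond in the enamine `C[C:3](C)=[CH:2]N`, where C3 bears two methyl groups and C2 bears the amino group and one hydrogen. C1 ends up in formaldehyde, `C=O`, bearing the former H3 beside its own hydrogen and oxygen. Geometries from B3LYP-D3(BJ)/def2-SVP; on them electronic energies in the gas phase, barriers from the minimum at the reactant end of the path. This step's barrier reads 68.2 kcal/mol at M06-2X/def2-TZVP and 68.1 kcal/mol at ωB97M-V/def2-TZVP, a move by -0.1 kcal/mol. Its class, 309 steps computed alike, has a median of +0.2 kcal/mol for that change, with eight of ten from -1.6 kcal/mol to +1.3 kcal/mol: this step lies inside that span. The class's median move is small, +0.2 kcal/mol, so it is the allowance that counts; take the barrier at M06-2X/def2-TZVP of a next step computed alike and add the median of its class; the barrier at ωB97M-V/def2-TZVP should lie within 1.8 kcal/mol of that: in the class itself that held for eight of ten or more of the steps. This step's own barriers, 68.2 kcal/mol at M06-2X/def2-TZVP and 68.1 kcal/mol at ωB97M-V/def2-TZVP, differ by 0.1 kcal/mol; the sum with the median, 68.4 kcal/mol, is 0.3 kcal/mol off, within the allowance; on this step the median added makes the miss larger, not smaller. The 309 steps counted include this step.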